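How does `[CH2:6]=[CH:5][CH2:1][O:3][C:9](=[CH2:2])COC` turn into `C=CCCC(=O)COC`, and what changes when the reacting atoms pass through a chair or through a boat?

Start with the drawing and walk along the atoms, one at a time. C9 has three neighbours: C2, a methylene end joined to it by a double bond; O3, the ether oxygen; and the methoxymethyl group, whose own bonds stay as drawn on both sides. From O3 the chain runs to C1, a methylene group, then to C5, and then to C6, the methylene end of another double bond. With labels, the starting structure is `COC[C:9]([O:3][CH2:1][CH:5]=[CH2:6])=[CH2:2]`. Now count along the chain: C2, C9, O3, C1, C5, C6, six atoms in all, with a methylene end at each terminus.

Next, lay the product beside it. There O3 is the carbonyl oxygen of a ketone on C9, and the methoxymethyl group still sits on C9, right next to that carbonyl group. C2 is now a methylene group between C9 and C6, and C1 has become the methylene end of a double bond to C5. Reading the two sides against each other gives the list of changes. C2-C6 forms. O3-C1 breaks. C9-O3 rises to a double bond, and C1-C5 rises to a double bond. C2-C9 drops to a single bond, and C5-C6 drops to a single bond. Written out with labels, the reaction is `COC[C:9]([O:3][CH2:1][CH:5]=[CH2:6])=[CH2:2]>>COC[C:9](=[O:3])[CH2:2][CH2:6][CH:5]=[CH2:1]`.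

Where, then, is the fork? Both paths make and break the same bonds, and they go by different names. At the transition state the reacting atoms form a ring of six atoms, a chair on one path and a boat on the other. That leaves several questions open. How far has the reaction come at each transition state? How high is each barrier? And in what do the two transition states differ?

To follow the bonds we need two terms: by bond order is meant the Wiberg bond order in the IAO basis, by charge the IAO charge, at B3LYP-D3(BJ)/def2-SVP. As for the place on the path, the transition state is central in both paths.

Now for the heights, and here the energies need a convention: what follows is electronic energy at ωB97M-V/def2-TZVP on geometries from B3LYP-D3(BJ)/def2-SVP in the gas phase wherever nothing else is named, with each barrier counted from the reactant at its lowest located minimum. Both paths start from the same reactant, so they share one zero. How high does each path come above it? Going from the chair path to the boat path raises the barrier in electronic energy above the reactant at its lowest located minimum at ωB97M-V/def2-TZVP//B3LYP-D3(BJ)/def2-SVP in the gas phase by 3.5 kcal/mol, from 30.5 kcal/mol to 34.0 kcal/mol. The chair path is favoured over the boat path, of the paths computed.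

What sets the two transition states apart? Begin with how evenly the bond changes run at each one: here the synchronicity at the boat transition state, 0.70, is smaller than that at the chair transition state, 0.77. Inside the boat structure, which has come further, the forming C2-C6 or the breaking O3-C1? At the boat transition state, C2-C6 is less advanced than O3-C1. Beyond those two readings, the two paths are about the same in the mean share of their change in bond order that the two forming and breaking bonds have made, the charge on C2, the charge on O3, the charge on C1 and the charge on C6, all at the transition state.

And the product end? Both paths arrive at `C=CCCC(=O)COC`, and the reaction energy in electronic energy between the separate, relaxed molecules of the two sides at ωB97M-V/def2-TZVP//B3LYP-D3(BJ)/def2-SVP in the gas phase on the chair path, -21.0 kcal/mol, and that on the boat path, -21.0 kcal/mol, are about the same.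

The same two transition states have a second pair of barriers to set beside the first: the barrier in electronic energy above the reactant at its lowest located minimum at B3LYP-D3(BJ)/def2-SVP in the gas phase on the boat path, 28.5 kcal/mol, is higher than that on the chair path, 25.9 kcal/mol.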